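Student: For `C1CC1[N+:6](=[CH2:5])[O-:2].COC[N:8]=[CH2:4]>>COC[N:8]1[O:2][N:6](C2CC2)[CH2:5][CH2:4]1`, which bonds change, and what does the path look like?

Tutor: C5-C4 and O2-N8 are the two new bonds, and they close the ring. C5-N6 drops to a single bond, and C4-N8 drops to a single bond. The step drawn here, read from left to right, is a 1,3-dipolar cycloaddition of a nitrone to an imine. This way round is computed here as a rival to the other one; whether partners of these two kinds take it in an experiment is not said here.

Partner A is `[CH2:5]=[N+:6]([O-:2])C1CC1`, which bears O2, C5 and N6, and partner B is `[CH2:4]=[N:8]COC`, which bears C4 and N8. Now look at what sits on the reacting atoms. N6 carries the formal positive charge and a cyclopropyl ring, O2 carries the formal negative charge, and N8 carries a methoxymethyl group. The cyclopropyl ring and the methoxymethyl group stay in place through the step. The drawn product is a five-membered ring.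

Three things are open from the drawing alone. Do the two new bonds form in one stage, or does an intermediate stand between them? Which of them moves sooner? And how far has each come at the saddle point?

The path runs in one stage, and along the path C5-C4 changes before O2-N8. The saddle point, endo in shape, shows 1.87 Å for C5-C4 and 2.28 Å for O2-N8 at the transition state. The product has a C5-C4 distance of 1.55 Å at the product end of the path and an O2-N8 distance of 1.48 Å.

To gauge the extent of bonding, we turn from distances to bond orders, and the bond orders are of Wiberg's kind, in the IAO basis and the charges are IAO charges, at B3LYP-D3(BJ)/def2-SVP. C5-C4 has covered 59% of the way to its product bond order at the transition state, and O2-N8 has covered 32% of the way to its product bond order. The two drawn double bonds appear there as C5-N6 with a bond order of 1.23 and C4-N8 with a bond order of 1.43. On average the two forming bonds stand at 46% of their change in bond order, and the saddle point is central.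

Which partner gives electrons as the new bonds grow? Partner A has given up 0.13 e of charge at the transition state, and partner B has taken up 0.13 e of charge at the transition state. The frontier orbitals offer a second view of the same question: the gap from the HOMO of partner B to the LUMO of partner A at B3LYP-D3(BJ)/def2-SVP, 6.3 eV, is larger than the gap from the HOMO of partner A to the LUMO of partner B at B3LYP-D3(BJ)/def2-SVP, 5.9 eV.

Now the energy. How high is the pass, and where does the step end? For what comes next, the level is ωB97M-V/def2-TZVP//B3LYP-D3(BJ)/def2-SVP in the gas phase and the energies are given in electronic energy, unless something else is named; a barrier is counted from the complex of the two partners. The calculation gives a barrier in electronic energy above the complex of the two partners at ωB97M-V/def2-TZVP//B3LYP-D3(BJ)/def2-SVP in the gas phase that comes to 29.3 kcal/mol. The step ends with a 6.0 kcal/mol reaction energy in electronic energy between the minima at the two ends of the path at ωB97M-V/def2-TZVP//B3LYP-D3(BJ)/def2-SVP in the gas phase.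

What does it cost to bend each partner into shape? The electronic distortion energy of partner B at B3LYP-D3(BJ)/def2-SVP in the gas phase, 16.1 kcal/mol, is smaller than that of partner A, 20.8 kcal/mol. The 20.8 kcal/mol of electronic energy to distort partner A, the 16.1 kcal/mol of electronic energy to distort partner B and the electronic interaction energy of -18.8 kcal/mol between them add up to the barrier of 18.1 kcal/mol in electronic energy above the separated molecules at B3LYP-D3(BJ)/def2-SVP in the gas phase.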